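The question is how high the barrier of the step `N#C[C:5]([CH:7]=[CH2:9])=[CH2:3].N#C[CH:8]=[CH2:1]>>N#C[C:5]1=[CH:7][CH2:9][C@H:8](C#N)[CH2:1][CH2:3]1` stands, and which number that word means here. `[CH2:9]=[CH:7][C:5](=[CH2:3])C#N` carries a cyano group on C5, and C5 is bonded to the methylene end C3 and to C7, which bears the methylene end C9. `[CH2:1]=[CH:8]C#N` carries its cyano group on C8, a reacting atom bonded to the methylene end C1. Two bonds form, C9-C8 and C3-C1. C5-C3, C9-C7 and C8-C1 each drop to a single bond, and C7-C5 rises to a double bond. The product `N#C[C:5]1=[CH:7][CH2:9][C@H:8](C#N)[CH2:1][CH2:3]1` is a six-membered ring with cyano groups on C5 and C8. The reacting atoms form a ring of six at the transition state, which is endo with respect to the cyano group on C8.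

The step drawn here, read from left to right, is a Diels-Alder reaction.

The forecaster reasoned that a cyano group on each partner would make a poorly matched pairing. It thought the diene's own cyano group would hold it back, while the dienophile's would help. The forecaster assumed that bringing the diene into the conformation needed for reaction would add to the barrier. Conjugation of the diene's cyano group with the forming double bond should help the transition state. Converting two pi bonds into two sigma bonds should make the step strongly exothermic, and the lost conjugation of the diene and of the dienophile's cyano group should temper that.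

The setting, unless another is named: electronic energy, ωB97M-V/def2-TZVP//B3LYP-D3(BJ)/def2-SVP, the gas phase, with a barrier measured from the separated molecules. For the saddle point, the calculation finds a 19.6 kcal/mol barrier above the separated molecules, in electronic energy at ωB97M-V/def2-TZVP//B3LYP-D3(BJ)/def2-SVP in the gas phase. The blind forecast of 22.0 kcal/mol for the barrier in electronic energy above the separated molecules at ωB97M-V/def2-TZVP//B3LYP-D3(BJ)/def2-SVP in the gas phase proved 2.4 kcal/mol too high.

This is only the first of several kinds of energy for one and the same structure. Adding the vibrational ground state brings a 21.4 kcal/mol barrier above the separated molecules, in electronic energy with zero-point energy at ωB97M-V/def2-TZVP//B3LYP-D3(BJ)/def2-SVP in the gas phase. The next kind along is a 20.5 kcal/mol barrier above the separated molecules, in enthalpy at ωB97M-V/def2-TZVP//B3LYP-D3(BJ)/def2-SVP in the gas phase. Passing to free energy, the computed value is a 34.0 kcal/mol barrier above the separated molecules, in free energy (harmonic, 1 atm) at ωB97M-V/def2-TZVP//B3LYP-D3(BJ)/def2-SVP in the gas phase. Treating the low modes separately yields a 34.4 kcal/mol barrier above the separated molecules, in free energy (low modes after Grimme, 1 atm) at ωB97M-V/def2-TZVP//B3LYP-D3(BJ)/def2-SVP in the gas phase.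

A standard state is the fixed concentration at which every dissolved species is taken to stand when a free energy is quoted. On that footing the harmonic treatment stands at a 32.1 kcal/mol barrier above the separated molecules, in free energy (harmonic, 1 M) at ωB97M-V/def2-TZVP//B3LYP-D3(BJ)/def2-SVP in the gas phase. The low-mode treatment stands at a 32.6 kcal/mol barrier above the separated molecules, in free energy (low modes after Grimme, 1 M) at ωB97M-V/def2-TZVP//B3LYP-D3(BJ)/def2-SVP in the gas phase.

Now the level of theory. Keeping the structures of the saddle point and of the minima on both sides as B3LYP-D3(BJ)/def2-SVP gave them, the barrier in electronic energy above the separated molecules in the gas phase is 12.5 kcal/mol at B3LYP-D3(BJ)/def2-SVP, 15.5 kcal/mol at B3LYP-D3(BJ)/def2-TZVP, 16.7 kcal/mol at ωB97X-D/def2-SVP and 19.6 kcal/mol at ωB97M-V/def2-TZVP. Two of these levels can also be set directly against the one that supplied the geometry. With B3LYP-D3(BJ)/def2-SVP as the reference, B3LYP-D3(BJ)/def2-TZVP//B3LYP-D3(BJ)/def2-SVP gives a barrier, counted from the separated molecules, that is 3.0 kcal/mol higher, in electronic energy in the gas phase. With B3LYP-D3(BJ)/def2-SVP as the reference, ωB97X-D/def2-SVP//B3LYP-D3(BJ)/def2-SVP gives a barrier, counted from the separated molecules, that is 4.2 kcal/mol higher, in electronic energy in the gas phase.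

The step leads to the ring. The path ends with a -40.3 kcal/mol reaction energy between the minima at the two ends of the path, in electronic energy at ωB97M-V/def2-TZVP//B3LYP-D3(BJ)/def2-SVP in the gas phase. The geometry's own level has a -37.4 kcal/mol reaction energy between the minima at the two ends of the path, in electronic energy at B3LYP-D3(BJ)/def2-SVP in the gas phase. The calculation also reports a -48.8 kcal/mol reaction energy between the separate, relaxed molecules of the two sides, in electronic energy at ωB97M-V/def2-TZVP//B3LYP-D3(BJ)/def2-SVP in the gas phase. The blind forecast of -38.0 kcal/mol for the reaction energy in electronic energy between the separate, relaxed molecules of the two sides at ωB97M-V/def2-TZVP//B3LYP-D3(BJ)/def2-SVP in the gas phase proved 10.8 kcal/mol too high.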